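`CC[C:6](/[CH:5]=[C:4](/C)[O:9][C:1](C)=O)=[N:8]\C`

Start with the groups, as drawn: an acetyl group sits on O9 and a methyl group on N8 in `CC[C:6](/[CH:5]=[C:4](/C)[O:9][C:1](C)=O)=[N:8]\C>>CC/[C:6](=[CH:5]/[C:4](C)=[O:9])[N:8](C)[C:1](C)=O`. The step drawn here, read from left to right, is a 1,5-shift of an acyl group from oxygen to nitrogen.

Reactant: an open-chain enol ester that also holds an imine. The chain from O9 to N8 runs through C4, C5 and C6, with a methyl group on C4 and an ethyl group on C6. C1 is the carbonyl carbon of the acetyl group. On the left, O9 bridges C4 and C1, and C5 and C4 share a double bond, as do C6 and N8. N8 has two carbon partners there, C6 and its methyl carbon.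

Product: an open-chain enamide that also holds a ketone. N8-C1 is the new bond, which gives N8 a third carbon partner and makes it an amide nitrogen. O9-C1 is lost, and O9 ends as the ketone oxygen on C4. C4-O9 rises to a double bond and C5-C4 drops to a single bond. C6-C5 rises to a double bond and N8-C6 drops to a single bond. Neither side carries a formal charge.

The geometries, the harmonic frequencies and the energies all come from one level, B3LYP-D3(BJ)/def2-SVP in the gas phase; throughout this class one molecule becomes another; the two reaction energies told here are taken between the reactant and the product, each at its lowest located minimum, as the product side's energy less the reactant side's. The electronic reaction energy of this step, -12.3 kcal/mol, becomes -11.7 kcal/mol with zero-point energy: the correction amounts to +0.6 kcal/mol. Zero-point energy is what vibrations hold even at absolute zero; as many molecules leave as entered, and what changes is how stiff the vibrations are. Over 14,077 computed steps of every class in which one molecule becomes another (up to 26 non-hydrogen atoms), the corrections have their median at 0.0 kcal/mol; -0.9 kcal/mol to +1.8 kcal/mol holds four in five; for a step whose class is not counted, that gives: the electronic reaction energy as it stands, margin 1.8 kcal/mol. For the 156 steps counted in this class alone the correction has a median of +0.8 kcal/mol and spans +0.3 kcal/mol to +1.3 kcal/mol in four cases of five; this step's own correction lies inside that range. On a further step of the class the estimate of the reaction energy with zero-point energy is its electronic reaction energy plus 0.8 kcal/mol, give or take 0.5 kcal/mol (how far that range reaches from its median); neither margin says how accurate a reaction energy is at this level: each measures the spread of the correction. Here the rule by the count of molecules leaves -12.3 kcal/mol as it stands, and the calculation gives -11.7 kcal/mol: a gap of 0.6 kcal/mol, inside that rule's margin of 1.8 kcal/mol. The class's rule, worked likewise: -12.3 kcal/mol plus 0.8 kcal/mol gives -11.5 kcal/mol, 0.2 kcal/mol from the computed -11.7 kcal/mol, inside the class's margin of 0.5 kcal/mol; of the two the class's rule lands nearer.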